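Study note, kept for my own later use. The forecaster pictured `[C-:4]#[O+:1].CO[C:3](=O)[CH2:7]N>>CO[C:3](=O)[C:4](=[O:1])[CH2:7]N` as a direct insertion into the C7-C3 bond. Partner A is `[C-:4]#[O+:1]`, which bears O1 and C4, and partner B is `CO[C:3](=O)[CH2:7]N`, which bears C3 and C7.

Reading the drawing for myself: on the left, C3 carries its carbonyl oxygen and the methoxy group and is bonded to C7, which carries the amino group. C4 and O1 are joined by a triple bond, with a formal negative charge on C4 and a formal positive charge on O1. On the right, C4 stands between C3 and C7 and has a double bond to O1. The methoxy group stays on C3 and the amino group stays on C7. Nothing leaves: every heavy atom of both partners ends up in the one product. So two bonds form, C3-C4 and C7-C4, and C7-C3 breaks.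

The forecaster reasoned that C4 would act like a singlet carbene, with a lone pair and a low-lying empty orbital on one carbon. The forecaster expected the lone pair to reach toward C3 and the empty orbital to accept electron density from the breaking C7-C3 bond. The amino group should help C7 to migrate a little, by stabilizing positive character there. The forecaster judged that breaking an ordinary carbon-carbon bond through a three-membered arrangement would be costly, with partner A acting as donor and acceptor at once. The forecaster argued that the ester carbonyl would also lose conjugation as C3 pyramidalized, adding to the barrier. For the geometry, the forecaster reasoned that attack by the lone pair would lead the process, with C3-C4 well advanced at the transition state. C7-C3 should then be stretched but still unbroken. The forecaster expected the overall conversion to be only modestly exothermic, so the transition state should sit near the middle of the path.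

Everything up to here is expectation. From here on it is the calculation, beginning with the two partners on their own. Partner A brings the HOMO of partner A at -10.3 eV at B3LYP-D3(BJ)/def2-SVP and the LUMO of partner A at -0.8 eV at B3LYP-D3(BJ)/def2-SVP. Partner B brings the HOMO of partner B at -6.7 eV at B3LYP-D3(BJ)/def2-SVP and the LUMO of partner B at 0.2 eV at B3LYP-D3(BJ)/def2-SVP. Set against each other, the gap from the HOMO of partner B to the LUMO of partner A at B3LYP-D3(BJ)/def2-SVP, 5.9 eV, is smaller than the gap from the HOMO of partner A to the LUMO of partner B at B3LYP-D3(BJ)/def2-SVP, 10.5 eV.

Now the energy. What follows is electronic energy at ωB97M-V/def2-TZVP on geometries from B3LYP-D3(BJ)/def2-SVP in the gas phase wherever nothing else is named, with each barrier counted from the separated molecules. The saddle point carries a single imaginary frequency of 400i cm-1, and the path has a single stage. How high is the top? The climb comes out as a barrier of 69.5 kcal/mol in electronic energy above the separated molecules at ωB97M-V/def2-TZVP//B3LYP-D3(BJ)/def2-SVP in the gas phase. The blind forecast of 58.0 kcal/mol for the barrier in electronic energy above the separated molecules at ωB97M-V/def2-TZVP//B3LYP-D3(BJ)/def2-SVP in the gas phase lies 11.5 kcal/mol under the calculated value.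

Next, the geometry, bond by bond, with the bond that has to go taken up to begin with. Partner B starts the path with a C7-C3 distance of 1.52 Å at the reactant end of the path. The optimised saddle structure has a C7-C3 distance of 2.12 Å at the transition state. The forecast of 2.05 Å for C7-C3 is 0.07 Å shorter than the calculated value and counts as a hit.

Then the new bond to the ester carbon. Here the structure has a C3-C4 distance of 1.42 Å. The forecast of 1.85 Å for C3-C4 is 0.43 Å longer than the calculated value. Beside that stands a C3-C4 distance of 1.55 Å at the product end of the path.

The remaining distance is the one between the methylene carbon and the incoming carbon, with a C7-C4 distance of 2.32 Å at the transition state and, for comparison, a C7-C4 distance of 1.52 Å at the product end of the path.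

Which atoms are moving at the top? Of the stretching of the three forming and breaking bonds in the imaginary mode, C7-C3 makes up 60%. Of the stretching of the three forming and breaking bonds in the imaginary mode, C7-C4 makes up 33%. Of the stretching of the three forming and breaking bonds in the imaginary mode, C3-C4 makes up 7%.

Lengths alone leave open how far each bond has come, so on to electronic structure. By bond order is meant the Wiberg bond order in the IAO basis, by charge the IAO charge, at B3LYP-D3(BJ)/def2-SVP. The three bonds carry a bond order of 0.24 for C7-C4 at the transition state, a bond order of 1.12 for C3-C4 and a bond order of 0.30 for C7-C3. The carbon-oxygen bond of partner A stands at a bond order of 2.09 for C4-O1. Between the partners, partner A has given up 0.10 e of charge at the transition state, and partner B has taken up 0.10 e of charge at the transition state.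

How far along is each bond, counted from its start to its end on the path? C3-C4 has made 127% of its change in bond order at the transition state. C7-C3 has made 69% of its change in bond order. C7-C4 has made 25% of its change in bond order. The three forming and breaking bonds have made 74% of their change in bond order on average. On where this structure sits along the path, the blind forecast that the transition state would be central does not hold: this is a late transition state.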